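Student: How high is the barrier when this alcohol loses methane, and what does the transition state look like?

Tutor: Begin with what the forecaster could see, and what it could not. It saw the structures and the list of bonds that change, and it saw no number from the calculation. Here is the step as drawn: `O=CN[CH:8]([OH:5])[CH3:9]>>O=CN[CH:8]=[O:5].[CH4:9]`. Take the left side first. C8 carries the oxygen O5 with its hydrogen H5, the methyl carbon C9, and a nitrogen that bears a formyl group. On the right stand `O=CN[CH:8]=[O:5]` and methane, `[CH4:9]`. Now compare the two sides. O5-H5 breaks, C8-C9 breaks, C9-H5 forms, and C8-O5 rises to a double bond. H5 ends on the methyl carbon, and C8 ends as a carbonyl carbon. At the transition state the reacting atoms form a ring of four atoms: C8, O5, H5 and C9.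

From there the forecaster worked toward a barrier. It reasoned that a tight ring of this kind should be costly. It also argued that a strong carbon-carbon bond must be broken and that H5 would land on a carbon with no lone pair to assist. The forecaster thought the nitrogen on C8 would help somewhat as a pi donor into the developing carbonyl. So the barrier was expected to stand well above those of ionic steps and somewhat below that of the bare alcohol.

The forecaster then turned to the geometry. It pictured H5 between O5 and C9 at the saddle point. It expected the shorter and stiffer O5-H5 bond to appear modestly stretched and the forming C9-H5 bond to be still long. The forecaster judged the bond changes to be partway along, and it concluded that the transition state would be central.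

Now to the calculation, one bond at a time. Take the oxygen side of the ring. The optimised structures have O5-H5 at 0.97 Å at the reactant end of the path, and then O5-H5 at 1.30 Å at the transition state. The forecast of 1.25 Å for O5-H5 was 0.05 Å too short, which counts as a hit.

Cross over to the methyl side of the migrating hydrogen. The finished methane has C9-H5 at 1.10 Å at the product end of the path, and the saddle point has C9-H5 at 1.40 Å at the transition state. The forecast of 1.45 Å for C9-H5 was 0.05 Å too long, which counts as a hit.

One more distance belongs to the ring. The path has C8-C9 at 1.52 Å at the reactant end of the path, and then C8-C9 at 1.99 Å at the transition state.

For the look of the saddle point we need bond orders, and by bond order is meant the Wiberg bond order in the IAO basis, by charge the IAO charge, at B3LYP-D3(BJ)/def2-SVP. The hydrogen in the ring has a C9-H5 bond order of 0.30 at the transition state and an O5-H5 bond order of 0.29. The heavy atoms have a C8-C9 bond order of 0.44 and a C8-O5 bond order of 1.17. Set against the two ends of the path, C9-H5 stands at 30% of its change in bond order, O5-H5 stands at 66% of its change in bond order, and C8-C9 stands at 56% of its change in bond order. On average the three forming and breaking bonds stand at 51% of their change in bond order, with a synchronicity of 0.80 at the transition state. The blind forecast that the transition state would be central holds: the transition state is central.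

You may also want the charges on the ring atoms. The carbon C8 starts with a charge of 0.21 e on C8 at the reactant end of the path and has a charge of 0.33 e on C8 at the transition state. The methyl carbon starts with a charge of -0.41 e on C9 at the reactant end of the path and has a charge of -0.60 e on C9 at the transition state. The oxygen starts with a charge of -0.53 e on O5 at the reactant end of the path and has a charge of -0.63 e on O5 at the transition state. The migrating hydrogen starts with a charge of 0.34 e on H5 at the reactant end of the path and has a charge of 0.37 e on H5 at the transition state. Along the path the bonds change in one stage.

That leaves the energy, which was your first question. Barriers are counted from the minimum at the reactant end of the path; unless something else is named they are given in electronic energy, in the gas phase, at ωB97M-V/def2-TZVP//B3LYP-D3(BJ)/def2-SVP. Between the two ends, the step has a 0.8 kcal/mol reaction energy in electronic energy between the minima at the two ends of the path at ωB97M-V/def2-TZVP//B3LYP-D3(BJ)/def2-SVP in the gas phase. Now the climb itself. Keeping the structures of the saddle point and of the minima on both sides as B3LYP-D3(BJ)/def2-SVP gave them, the barrier in electronic energy above the minimum at the reactant end of the path in the gas phase is 79.5 kcal/mol at B3LYP-D3(BJ)/def2-SVP, 82.1 kcal/mol at M06-2X/def2-TZVP and 81.8 kcal/mol at ωB97M-V/def2-TZVP. The blind forecast of 80.0 kcal/mol for the barrier in electronic energy above the minimum at the reactant end of the path at ωB97M-V/def2-TZVP//B3LYP-D3(BJ)/def2-SVP in the gas phase was 1.8 kcal/mol too low, which counts as a hit.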